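Bonds first: in `[CH:1]#[N+:4][NH-:7].Clc1cccc([C:2]#[N:9])c1>>Clc1cccc(-[c:2]2[nH:7][n:4][cH:1][n:9]2)c1`, C1-N9 and N7-C2 have to be made, and no bond has to be broken. What do the two sides start from? In the nitrile imine `[CH:1]#[N+:4][NH-:7]`, C1 bears a hydrogen and is triply bonded to N4, N4 carries the positive formal charge, and N7 carries the negative one and a hydrogen. In the nitrile `[N:9]#[C:2]c1cccc(Cl)c1`, C2 is triply bonded to N9 and attached to the ring that bears the chlorine. The product `Clc1cccc(-[c:2]2[n:9][cH:1][n:4][nH:7]2)c1` has a five-membered ring, and C1-N4 and N9-C2, both triple as drawn on the left, stand in that ring on the right. The step drawn here, read from left to right, is a 1,3-dipolar cycloaddition of a nitrile imine to a nitrile.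

What structures does any energy here rest on? The saddle point and the minima on both sides were optimised at B3LYP-D3(BJ)/def2-SVP in the gas phase, and every other level is a single point on those geometries. At the saddle point the reacting atoms form a ring of five atoms. How high is the barrier, and how far does that number differ from level to level? How far does the reaction energy differ?

Barriers are counted from the separated molecules; unless something else is named they are given in electronic energy, in the gas phase, at B3LYP-D3(BJ)/def2-SVP. What goes with the level that found these structures? The calculation arrives at a 6.0 kcal/mol barrier at B3LYP-D3(BJ)/def2-SVP in the gas phase, in electronic energy, above the separated molecules. Changing only the basis set of that level leads to an 8.7 kcal/mol barrier at B3LYP-D3(BJ)/def2-TZVP//B3LYP-D3(BJ)/def2-SVP in the gas phase, in electronic energy, above the separated molecules. A further single point carries a 10.1 kcal/mol barrier at B3LYP/6-31G(d)//B3LYP-D3(BJ)/def2-SVP in the gas phase, in electronic energy, above the separated molecules. Another functional on the basis set of the geometry's own level delivers a 5.4 kcal/mol barrier at PBE0-D3(BJ)/def2-SVP//B3LYP-D3(BJ)/def2-SVP in the gas phase, in electronic energy, above the separated molecules. The next single point stands at an 8.0 kcal/mol barrier at M06-2X/6-31G(d)//B3LYP-D3(BJ)/def2-SVP in the gas phase, in electronic energy, above the separated molecules. The last one comes out with an 11.3 kcal/mol barrier at ωB97X-D/def2-TZVP//B3LYP-D3(BJ)/def2-SVP in the gas phase, in electronic energy, above the separated molecules.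

And the energy between the two sides? The geometry's own level has a -83.9 kcal/mol reaction energy at B3LYP-D3(BJ)/def2-SVP in the gas phase, in electronic energy, between the separate, relaxed molecules of the two sides, and its basis-set partner has a -75.4 kcal/mol reaction energy at B3LYP-D3(BJ)/def2-TZVP//B3LYP-D3(BJ)/def2-SVP in the gas phase, in electronic energy, between the separate, relaxed molecules of the two sides. The next pair of single points has a -78.4 kcal/mol reaction energy at B3LYP/6-31G(d)//B3LYP-D3(BJ)/def2-SVP in the gas phase, in electronic energy, between the separate, relaxed molecules of the two sides and a -95.1 kcal/mol reaction energy at PBE0-D3(BJ)/def2-SVP//B3LYP-D3(BJ)/def2-SVP in the gas phase, in electronic energy, between the separate, relaxed molecules of the two sides. The remaining pair has a -89.8 kcal/mol reaction energy at M06-2X/6-31G(d)//B3LYP-D3(BJ)/def2-SVP in the gas phase, in electronic energy, between the separate, relaxed molecules of the two sides and a -84.3 kcal/mol reaction energy at ωB97X-D/def2-TZVP//B3LYP-D3(BJ)/def2-SVP in the gas phase, in electronic energy, between the separate, relaxed molecules of the two sides.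

How far, then, does each barrier stand from the one at the geometry's own level? For the change of basis set, going from B3LYP-D3(BJ)/def2-SVP to B3LYP-D3(BJ)/def2-TZVP//B3LYP-D3(BJ)/def2-SVP, in electronic energy in the gas phase, raises the barrier, counted from the separated molecules, by 2.7 kcal/mol. For the next single point, going from B3LYP-D3(BJ)/def2-SVP to B3LYP/6-31G(d)//B3LYP-D3(BJ)/def2-SVP, in electronic energy in the gas phase, raises the barrier, counted from the separated molecules, by 4.1 kcal/mol. For the change of functional alone, going from B3LYP-D3(BJ)/def2-SVP to PBE0-D3(BJ)/def2-SVP//B3LYP-D3(BJ)/def2-SVP, in electronic energy in the gas phase, moves the barrier, counted from the separated molecules, by 0.6 kcal/mol, which counts as about the same. In the following case, going from B3LYP-D3(BJ)/def2-SVP to M06-2X/6-31G(d)//B3LYP-D3(BJ)/def2-SVP, in electronic energy in the gas phase, raises the barrier, counted from the separated molecules, by 2.0 kcal/mol. And in the final case, going from B3LYP-D3(BJ)/def2-SVP to ωB97X-D/def2-TZVP//B3LYP-D3(BJ)/def2-SVP, in electronic energy in the gas phase, raises the barrier, counted from the separated molecules, by 5.3 kcal/mol.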